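Let me begin with what the forecaster could see: the drawn structures and the list of bonds that change. It could see no number from any calculation. I stay with that view for now.

The reaction as drawn is `O(C(C[N:7]1[C@@H](CCc2ccccc2)CCC[C@H]1CCc1ccccc1)=O)C.C[CH2:8][Br:9]>>COC(=O)C[N@@+:7]1([CH2:8]C)[C@@H](CCc2ccccc2)CCC[C@H]1CCc1ccccc1.[Br-:9]`. The drawing shows a halide displacement at carbon by a tertiary amine.

I read the left side first. The substrate has a six-membered ring with one nitrogen. That nitrogen is N7, and it carries three carbons. The bromoethane has C8 as its methylene carbon, bonded to Br9. N7-C8 forms and C8-Br9 breaks. In the product N7 bears four carbons and a positive charge, and Br9 is bromide.

Now the forecaster's reasoning. The forecaster reasoned that two neutral partners would give a separated pair of charges. It reasoned that several features would raise the barrier. It thought the two phenylethyl arms and the ester-bearing methylene would shield N7. It thought the ester group would weaken the lone pair a little. It expected the methyl group on C8 to press against the groups around the ring. It judged that a quaternary centre would be costly to form. The forecaster reasoned that the phenyl rings and the ester dipole would offset part of that cost.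

Two distances come next. The forecaster reasoned that bromide would need to depart to a great extent for the charges to separate. It expected C8-Br9 to be greatly stretched at the transition state. It expected N7-C8 to be longer than a normal ammonium bond. It reasoned that the groups around N7 would prevent close approach.

Now I open the calculation.

The source of both energies and geometries is OrbMol v2 (a neural network potential). Before any energy: numbers mean gas-phase free energy (1 atm, 298 K, low modes treated after Grimme), measured from the partners' complex, save where noted.

How high is the climb? The computation returns a barrier of 36.4 kcal/mol. The blind forecast of 32.0 kcal/mol for the barrier turned out 4.4 kcal/mol too low. The barrier belongs to a single starting conformer.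

I turn to the bonds, and here the charges and the Wiberg bond orders come from GFN2-xTB. The bond to bromine comes up now. The optimised structures have a C8-Br9 length of 1.96 Å at the path's start and C8-Br9 measuring 2.64 Å in the transition structure. The guess of 2.55 Å for C8-Br9 lay 0.09 Å too short. The saddle point carries a C8-Br9 bond order of 0.48.

I move to the nitrogen side. There I find an N7-C8 bond order of 0.36. The computed structures also have N7-C8 at 1.54 Å in the path's last minimum and N7-C8 measuring 2.02 Å at the transition state. The guess of 2.07 Å for N7-C8 ended up 0.05 Å too long. The potential approximates ωB97M-V in def2-TZVPD.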